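Start with what you can read off the drawing: `c1ccc(C[S:4][O:1][CH2:6][C:2]#[CH:5])nc1>>c1ccc(C[S@:4]([CH:5]=[C:2]=[CH2:6])=[O:1])nc1`. On the left, S4 carries a pyridylmethyl group and is bonded to O1. O1 sits on the methylene carbon C6, and C6 is bonded to the alkyne carbon C2, whose partner C5 is the terminal carbon with its one hydrogen. What has to change to reach the right-hand side? C5-S4 forms and C6-O1 breaks. C2-C6 rises to a double bond, and O1-S4 rises to a double bond as well, while C5-C2 is drawn triple on the left and double on the right. Which atom becomes the oxygen of the sulfoxide? O1 itself, and you can see that it stays on S4 throughout. The step drawn here, read from left to right, is a [2,3]-sigmatropic rearrangement of a propargylic sulfenate to an allenyl sulfoxide. How big is the ring at the transition state? The reacting atoms form a ring of five atoms: S4, O1, C6, C2 and C5.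

What would you say from the structures alone? The forecaster reasoned that the sulfur lone pair was well set up to reach the alkyne terminus. It also reasoned that the reacting atoms were already adjacent through the chain, and that the cyclic transition state should be geometrically comfortable. For the energy of the whole step, the forecaster argued that forming the strong, polarized sulfur-oxygen double bond of a sulfoxide would be a strong driving force. It reasoned that turning an alkyne into an allene should work against this at some cost. The sulfoxide was still expected to lie clearly below the sulfenate.

Now to the calculation: how high is the saddle point? What follows is electronic energy at ωB97M-V/def2-TZVP on geometries from B3LYP-D3(BJ)/def2-SVP in the gas phase wherever nothing else is named, with each barrier counted from the reactant at its lowest located minimum. The climb comes to a barrier of 23.9 kcal/mol in electronic energy above the reactant at its lowest located minimum at ωB97M-V/def2-TZVP//B3LYP-D3(BJ)/def2-SVP in the gas phase. The blind forecast of 18.0 kcal/mol for the barrier in electronic energy above the reactant at its lowest located minimum at ωB97M-V/def2-TZVP//B3LYP-D3(BJ)/def2-SVP in the gas phase was 5.9 kcal/mol too low.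

What happens if you keep the geometries and change the level? On the geometries optimised at B3LYP-D3(BJ)/def2-SVP, the saddle point's and those of the minima on both sides, the barrier in electronic energy above the reactant at its lowest located minimum in the gas phase comes to 22.3 kcal/mol at B3LYP-D3(BJ)/def2-SVP, 21.7 kcal/mol at B3LYP/6-31G(d), 28.7 kcal/mol at M06-2X/6-31G(d), 18.1 kcal/mol at PBE0-D3(BJ)/def2-TZVP and 23.9 kcal/mol at ωB97M-V/def2-TZVP. Now set each one against the level of the geometries. Going from B3LYP-D3(BJ)/def2-SVP to B3LYP/6-31G(d)//B3LYP-D3(BJ)/def2-SVP, in electronic energy in the gas phase, moves the barrier, counted from the reactant at its lowest located minimum, by 0.6 kcal/mol, which counts as about the same. Going from B3LYP-D3(BJ)/def2-SVP to M06-2X/6-31G(d)//B3LYP-D3(BJ)/def2-SVP, in electronic energy in the gas phase, raises the barrier, counted from the reactant at its lowest located minimum, by 6.4 kcal/mol. Going from B3LYP-D3(BJ)/def2-SVP to PBE0-D3(BJ)/def2-TZVP//B3LYP-D3(BJ)/def2-SVP, in electronic energy in the gas phase, lowers the barrier, counted from the reactant at its lowest located minimum, by 4.2 kcal/mol.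

And what does a continuum around the molecule do? Going from the gas phase to a conductor-like polarizable continuum model of acetonitrile at B3LYP-D3(BJ)/def2-SVP, in electronic energy, moves the barrier, counted from the reactant at its lowest located minimum, by 0.2 kcal/mol, which counts as about the same, and going from the gas phase to the SMD (solvation model based on density) continuum model of acetonitrile at B3LYP-D3(BJ)/def2-SVP, in electronic energy, moves the barrier, counted from the reactant at its lowest located minimum, by 0.1 kcal/mol, which counts as about the same. For the other solvent, going from the gas phase to a conductor-like polarizable continuum model of toluene at B3LYP-D3(BJ)/def2-SVP, in electronic energy, moves the barrier, counted from the reactant at its lowest located minimum, by 0.1 kcal/mol, which counts as about the same, and going from the gas phase to the SMD (solvation model based on density) continuum model of toluene at B3LYP-D3(BJ)/def2-SVP, in electronic energy, moves the barrier, counted from the reactant at its lowest located minimum, by 0.2 kcal/mol, which counts as about the same.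

Where does the step lead you? The path ends on a reaction energy of -3.8 kcal/mol in electronic energy between the minima at the two ends of the path at ωB97M-V/def2-TZVP//B3LYP-D3(BJ)/def2-SVP in the gas phase. Beside it stands a reaction energy of 4.2 kcal/mol in electronic energy between the minima at the two ends of the path at B3LYP-D3(BJ)/def2-SVP in the gas phase. Last comes a reaction energy of -5.0 kcal/mol in electronic energy between the separate, relaxed molecules of the two sides at ωB97M-V/def2-TZVP//B3LYP-D3(BJ)/def2-SVP in the gas phase. The blind forecast of -15.0 kcal/mol for the reaction energy in electronic energy between the separate, relaxed molecules of the two sides at ωB97M-V/def2-TZVP//B3LYP-D3(BJ)/def2-SVP in the gas phase was 10.0 kcal/mol too low.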